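`C/[N:9]=[N+:8](\C)[N-:6]C(=O)C(F)(F)F.CC(=O)O[CH:7]=[CH2:1]`

The bonds at stake are N9-C1 and N6-C7, and you can read them off this drawing: `C/[N:9]=[N+:8](\C)[N-:6]C(=O)C(F)(F)F.CC(=O)O[CH:7]=[CH2:1]>>CC(=O)O[C@H:7]1[N:6](C(=O)C(F)(F)F)[N:8](C)[N:9](C)[CH2:1]1`. N9-C1 forms and N6-C7 forms, so two new bonds join the two molecules. N9-N8 drops to a single bond, and C1-C7 drops to a single bond. As drawn, from left to right, this step is a 1,3-dipolar cycloaddition of an azimine to an alkene.

Now look at who carries what. N6 bears the trifluoroacetyl group, N8 and N9 each bear a methyl group, C7 bears the acetoxy group, and C1 is a methylene end. The product is a five-membered ring with three nitrogens in a row. The transition state on this path is exo.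

So what do you want to know? How high is the barrier of this step? And when somebody quotes "the barrier", which number do they mean? Let us fix a convention before we answer. Here, energies are given in electronic energy at ωB97M-V/def2-TZVP//B3LYP-D3(BJ)/def2-SVP in the gas phase, unless something else is named, and a barrier is counted from the separated molecules. On that footing, the calculation gives a 15.5 kcal/mol barrier in electronic energy above the separated molecules at ωB97M-V/def2-TZVP//B3LYP-D3(BJ)/def2-SVP in the gas phase.

What happens when you change the kind of energy? Take the next rung of the ladder, where the step shows a 17.2 kcal/mol barrier in electronic energy with zero-point energy above the separated molecules at ωB97M-V/def2-TZVP//B3LYP-D3(BJ)/def2-SVP in the gas phase. For the level of the geometry, going from electronic energy to electronic energy with zero-point energy at B3LYP-D3(BJ)/def2-SVP in the gas phase raises the barrier, counted from the separated molecules, by 1.6 kcal/mol.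

What about the enthalpy? The enthalpy of activation is the heat content of the saddle point minus that of the separated molecules, with vibrational and thermal motion counted in. This step has a 16.3 kcal/mol barrier in enthalpy above the separated molecules at ωB97M-V/def2-TZVP//B3LYP-D3(BJ)/def2-SVP in the gas phase. Seen from the geometry's side, going from electronic energy to enthalpy at B3LYP-D3(BJ)/def2-SVP in the gas phase moves the barrier, counted from the separated molecules, by 0.8 kcal/mol, which counts as about the same.

Free energy comes next, and here you meet a 31.7 kcal/mol barrier in free energy (harmonic, 1 atm) above the separated molecules at ωB97M-V/def2-TZVP//B3LYP-D3(BJ)/def2-SVP in the gas phase. Going from electronic energy to free energy (harmonic, 1 atm) at B3LYP-D3(BJ)/def2-SVP in the gas phase raises the barrier, counted from the separated molecules, by 16.2 kcal/mol. And the treatment of the low modes? That version comes to a 32.1 kcal/mol barrier in free energy (low modes after Grimme, 1 atm) above the separated molecules at ωB97M-V/def2-TZVP//B3LYP-D3(BJ)/def2-SVP in the gas phase. What does the standard state do? The harmonic figure becomes a 29.8 kcal/mol barrier in free energy (harmonic, 1 M) above the separated molecules at ωB97M-V/def2-TZVP//B3LYP-D3(BJ)/def2-SVP in the gas phase. Its partner with the other treatment of the low modes reads as a 30.2 kcal/mol barrier in free energy (low modes after Grimme, 1 M) above the separated molecules at ωB97M-V/def2-TZVP//B3LYP-D3(BJ)/def2-SVP in the gas phase.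

Now keep the structures and change the method. With the saddle point and the minima on both sides kept as optimised at B3LYP-D3(BJ)/def2-SVP, the barrier in electronic energy above the separated molecules in the gas phase comes to 6.1 kcal/mol at B3LYP-D3(BJ)/def2-SVP, 16.1 kcal/mol at B3LYP/6-31G(d), 9.5 kcal/mol at M06-2X/6-31G(d), 10.0 kcal/mol at ωB97X-D/def2-SVP and 15.5 kcal/mol at ωB97M-V/def2-TZVP. Set each one against the level that produced the geometries. First, in electronic energy in the gas phase, the change from B3LYP-D3(BJ)/def2-SVP to B3LYP/6-31G(d)//B3LYP-D3(BJ)/def2-SVP raises the barrier, counted from the separated molecules, by 10.0 kcal/mol. Next, in electronic energy in the gas phase, the change from B3LYP-D3(BJ)/def2-SVP to M06-2X/6-31G(d)//B3LYP-D3(BJ)/def2-SVP raises the barrier, counted from the separated molecules, by 3.4 kcal/mol. Finally, in electronic energy in the gas phase, the change from B3LYP-D3(BJ)/def2-SVP to ωB97X-D/def2-SVP//B3LYP-D3(BJ)/def2-SVP raises the barrier, counted from the separated molecules, by 3.9 kcal/mol.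

Where does the step lead? The path ends with a -20.9 kcal/mol reaction energy in electronic energy between the minima at the two ends of the path at B3LYP-D3(BJ)/def2-SVP in the gas phase. The step has a -24.5 kcal/mol reaction energy in electronic energy between the minima at the two ends of the path at ωB97M-V/def2-TZVP//B3LYP-D3(BJ)/def2-SVP in the gas phase.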